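What can be read off the drawing before any number is asked for? The reactant `O=[c:9]1[o:5][n:3][n:7][nH:2]1` is a ring of five atoms. C9 carries an oxygen outside the ring and is bonded within the ring to O5 and to N2. N2 bears the only hydrogen. N7 sits between N2 and N3, and N3 is bonded to O5. The products are `[N-:3]=[N+:7]=[NH:2]` and `O=[C:9]=[O:5]`. Two ring bonds must go: C9-N2 breaks, and N3-O5 breaks. No new bond is drawn, and C9 leaves with its two oxygens while the three nitrogens leave as one chain.

What would one expect from that alone? The forecaster reasoned that N3-O5 joins two atoms with lone pairs and should be the weaker of the two bonds. It thought that C9-N2 would be stiffened by conjugation of the N2 lone pair with the carbonyl group. The forecaster therefore expected N3-O5 to change before C9-N2. It expected both to go over a single transition state, with no intermediate. The forecaster judged that the unequal progress of the two bonds should leave the transition state central. It assumed that giving up the ring's delocalization while weakening two bonds would be costly, and it guessed the barrier accordingly.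

To test any of this, a convention is needed: energies are given in electronic energy at B3LYP-D3(BJ)/def2-SVP in the gas phase, unless something else is named, and a barrier is counted from the minimum at the reactant end of the path. A measure of bonding is needed too: bond orders are Wiberg bond orders in the IAO basis.

Where is the top of the path, and how do the two breaking bonds stand there? According to the calculation, the transition state comes at 46% of the stretch of the path in which the bonds change. At that place the calculation finds that 46% into the stretch of the path in which the bonds change, the electronic energy at B3LYP-D3(BJ)/def2-SVP in the gas phase stands at 15.0 kcal/mol above the minimum at the reactant end of the path; C9-N2 is 1.60 Å long (bond order 0.69), N3-O5 is 2.08 Å long (0.36). On its position, the blind forecast that the transition state would be central holds: judged by how far the bond changes have come, the transition state is central.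

How high is the climb, then? The calculation yields a barrier of 15.0 kcal/mol in electronic energy above the minimum at the reactant end of the path at B3LYP-D3(BJ)/def2-SVP in the gas phase. On the same geometries a second treatment yields a barrier of 21.0 kcal/mol in electronic energy above the minimum at the reactant end of the path at ωB97M-V/def2-TZVP//B3LYP-D3(BJ)/def2-SVP in the gas phase. As for the height, the blind forecast of 32.0 kcal/mol for the barrier in electronic energy above the minimum at the reactant end of the path at B3LYP-D3(BJ)/def2-SVP in the gas phase came out 17.0 kcal/mol too high.

Which of the two bonds is the further along at the summit? According to the calculation, at the transition state, N3-O5 is further along than C9-N2. Does that decide the sequence over the whole path? On the sequence, the blind forecast that N3-O5 would change before C9-N2 along the path has the numbers leaning its way: they put N3-O5 ahead, though not by enough on every measure for a firm call.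

What remains to be checked is the product end: whether the fragments have come apart, and where the energy stands. There the calculation finds that 98% into the stretch of the path in which the bonds change, the electronic energy at B3LYP-D3(BJ)/def2-SVP in the gas phase stands at -8.8 kcal/mol above the minimum at the reactant end of the path; C9-N2 is 2.17 Å long (bond order 0.12), N3-O5 is 2.51 Å long (0.01).

Is there any stop on the way between the two ends? On the shape of the path, the blind forecast that the path would run in one stage holds: the path has a single stage.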